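`CO[C:6]([O:7][C@H:3](C)[CH:4]=[CH2:8])=[CH2:2]`

Let us draw the ring in which the bonds change: C2, C6, O7, C3, C4, C8. At the saddle point these reacting atoms form a ring of six, and the calculation finds it in the boat shape. The starting molecule is `CO[C:6]([O:7][C@H:3](C)[CH:4]=[CH2:8])=[CH2:2]`. We read it off the board. C6 carries a methoxy group, a double bond to the methylene C2, and O7. O7 is tied to C3, the stereocentre with a methyl group. C3 is joined to C4, and C4 is doubly bonded to the terminal methylene C8.

The product is `CO[C:6](=[O:7])[CH2:2][CH2:8]/[CH:4]=[CH:3]/C`. Going round the ring, C2-C8 forms and O7-C3 breaks. C6-O7 rises to a double bond, which is the carbonyl of the methyl ester. C3-C4 rises to a double bond, the new alkene inside the chain. C2-C6 drops to a single bond, and C4-C8 drops to a single bond. One bond forms, one bond breaks, and four change their order, all in the same step.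

The saddle point and the minima on both sides were optimised at B3LYP-D3(BJ)/def2-SVP in the gas phase. Every other level here is a single point on those structures. What do we want to know? How high is the barrier at the geometry's own level? What does each of the other three levels make of it? And how does the reaction energy come out at each?

We need a convention before any energy goes on the board: what follows is electronic energy at B3LYP-D3(BJ)/def2-SVP in the gas phase wherever nothing else is named, with each barrier counted from the reactant at its lowest located minimum.

For the barriers, keeping the structures of the saddle point and of the minima on both sides as B3LYP-D3(BJ)/def2-SVP gave them, the barrier in electronic energy above the reactant at its lowest located minimum in the gas phase is 19.9 kcal/mol at B3LYP-D3(BJ)/def2-SVP, 18.3 kcal/mol at B3LYP-D3(BJ)/def2-TZVP, 24.1 kcal/mol at ωB97X-D/6-311+G(d,p) and 24.9 kcal/mol at ωB97X-D/def2-TZVP.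

Now the other side of the step. At the geometry's own level we have a reaction energy in electronic energy between the separate, relaxed molecules of the two sides at B3LYP-D3(BJ)/def2-SVP in the gas phase that comes to -36.1 kcal/mol. The next level in our order yields a reaction energy in electronic energy between the separate, relaxed molecules of the two sides at B3LYP-D3(BJ)/def2-TZVP//B3LYP-D3(BJ)/def2-SVP in the gas phase that comes to -36.1 kcal/mol. After that we write down a reaction energy in electronic energy between the separate, relaxed molecules of the two sides at ωB97X-D/6-311+G(d,p)//B3LYP-D3(BJ)/def2-SVP in the gas phase that comes to -38.7 kcal/mol. The fourth entry is a reaction energy in electronic energy between the separate, relaxed molecules of the two sides at ωB97X-D/def2-TZVP//B3LYP-D3(BJ)/def2-SVP in the gas phase that comes to -37.7 kcal/mol.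

We turn to the shifts of the barrier, in the same order of levels. In electronic energy in the gas phase, the change from B3LYP-D3(BJ)/def2-SVP to B3LYP-D3(BJ)/def2-TZVP//B3LYP-D3(BJ)/def2-SVP lowers the barrier, counted from the reactant at its lowest located minimum, by 1.5 kcal/mol. In electronic energy in the gas phase, the change from B3LYP-D3(BJ)/def2-SVP to ωB97X-D/6-311+G(d,p)//B3LYP-D3(BJ)/def2-SVP raises the barrier, counted from the reactant at its lowest located minimum, by 4.2 kcal/mol. In electronic energy in the gas phase, the change from B3LYP-D3(BJ)/def2-SVP to ωB97X-D/def2-TZVP//B3LYP-D3(BJ)/def2-SVP raises the barrier, counted from the reactant at its lowest located minimum, by 5.0 kcal/mol.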